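In `C[C@@H:7]1O[CH2:6]1.O[OH:2]>>C[CH2:7]O[CH2:6][O:2]O`, a methyl group and a hydrogen sit on C7, two hydrogens sit on C6, and a hydroxyl group and H2 sit on O2. A carbon-hydrogen bond forms, a carbon-oxygen bond forms, a carbon-carbon bond breaks and a hydrogen-oxygen bond breaks: this step and the other members of its class, steps that start from two molecules, taken from a public data set and computed anew, share this pattern of bonds. In the steps of one class the same bonds change and the same ones share an atom; the members have at most 10 non-hydrogen atoms. The molecule `C[C@H:7]1[CH2:6]O1` is methyloxirane, an epoxide: C7 and C6 are bonded to each other and to one oxygen, and these three atoms make up its ring. The molecule `O[OH:2]` is hydrogen peroxide. In this step the ring's C7-C6 bond breaks, and the O2-H2 bond of the peroxide breaks. H2 passes to C7, where the C7-H2 bond forms. O2 passes to C6, where the C6-O2 bond forms. The two parts of hydrogen peroxide thus add across the carbon-carbon bond of the ring. At the saddle point C7, C6, O2 and H2 form a ring of four atoms, and each of them lies in two of the changing bonds. The product `C[CH2:7]O[CH2:6][O:2]O` is an open chain in which C7 and C6 are linked through the former ring oxygen alone. C7 now bears the former H2 as its second hydrogen, which completes an ethyl group, and C6 now bears a hydroperoxy group through O2. Barriers from the separated molecules, in electronic energy, in the gas phase, on geometries optimised at B3LYP-D3(BJ)/def2-SVP. This step's barrier reads 74.0 kcal/mol at M06-2X/def2-TZVP and 71.1 kcal/mol at ωB97M-V/def2-TZVP, a move by -2.9 kcal/mol. Eight of ten of the 69 steps of its class computed alike show a move between -1.3 kcal/mol and +0.2 kcal/mol, with a median of -0.3 kcal/mol: this step lies under the lower end of that span. A small median move, -0.3 kcal/mol: the allowance is what to mind; the barrier at ωB97M-V/def2-TZVP of a next step computed alike is estimated by its barrier at M06-2X/def2-TZVP with the class's median added, give or take 1.0 kcal/mol: of the steps counted, eight of ten or more bear that out. For this step the sum of 74.0 kcal/mol and the median is 73.7 kcal/mol; the barrier at ωB97M-V/def2-TZVP is 71.1 kcal/mol, 2.6 kcal/mol away, outside the allowance; without the median the distance is 2.9 kcal/mol. The 69 steps counted include this step.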